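Start with what sits at the reacting atoms in the drawing: `C=[CH:5]C.[H]/N=[CH:3]/[NH2:8]>>[H]/N=[CH:3]/[C:5](=C)C.[NH3:8]`. A carbon-carbon bond forms, a hydrogen-nitrogen bond forms, a carbon-hydrogen bond breaks and a carbon-nitrogen bond breaks: this step and the other members of its class, steps that start from two molecules, taken from a public data set and computed anew, share this pattern of bonds. The class takes in which changing bonds share an atom and leaves out all else in a structure; in size the members go up to 10 non-hydrogen atoms. One molecule is propene. Its central carbon, C5, carries a methyl group, a double bond to a methylene end, and the hydrogen H5. The other molecule is formamidine. Its single carbon, C3, carries one hydrogen, a double bond to an imine nitrogen with a hydrogen of its own, and the amino nitrogen N8 with two hydrogens. Neither molecule has a formal charge. The four reacting atoms come two from each molecule: C5 and H5 from propene, C3 and N8 from formamidine. Two bonds break: C5-H5 on propene and N8-C3 on formamidine. Two bonds form: C5-C3 joins the two carbon skeletons, and H5-N8 puts H5 on the amino nitrogen. At the saddle point C3, C5, N8 and H5 form a ring of four atoms. New in the imine product is the bond C5-C3: C5 now bears the methyl group, the methylene end and C3, and C3 bears its hydrogen, the imine nitrogen and C5. N8 with the former H5 as its third hydrogen is ammonia, the other product. B3LYP-D3(BJ)/def2-SVP for energies, geometries and harmonic frequencies alike, ideal gases at 298.15 K and 1 atm each; in this class two molecules meet at the saddle point, and barriers count from the separated molecules. To reach a free energy of activation the electronic barrier is corrected for zero-point energy, for thermal enthalpy and, through minus the temperature times its change, for entropy. In free energy the barrier of this step reads 83.4 kcal/mol, in electronic energy 73.6 kcal/mol: they differ by the correction, +9.8 kcal/mol. By itself the entropy term is +11.9 kcal/mol: two molecules that moved freely are one unit at the saddle point, and that motion is now vibration. Among 130 steps of this class the correction runs from +8.3 kcal/mol to +11.2 kcal/mol in four cases of five, with +9.7 kcal/mol as its median; the step told here lies inside that range. The rule to carry over: electronic barrier plus 9.7 kcal/mol gives the barrier in free energy, within 1.5 kcal/mol for at least four in five counted steps. Checked on this step itself: 83.3 kcal/mol from the rule, 83.4 kcal/mol from the calculation, a distance of 0.1 kcal/mol, inside the margin.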